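`O=[S:3]1(=O)[CH2:1][C:2](c2cccc(Cl)c2)=[C:6](C(F)(F)F)[CH2:7]1>>O=[S:3]=O.FC(F)(F)[C:6]([C:2](c1cccc(Cl)c1)=[CH2:1])=[CH2:7]`

`O=[S:3]1(=O)[CH2:1][C:2](c2ccccc2F)=[C:6](C(F)(F)F)[CH2:7]1>>O=[S:3]=O.Fc1ccccc1[C:2](=[CH2:1])[C:6](C(F)(F)F)=[CH2:7]`

The two reactions drawn here belong to one class: read from left to right, each is a cheletropic loss of sulfur dioxide from a 3-sulfolene to a diene.

The single change between the two structures lies on C2: the 3-chlorophenyl member carries there a phenyl ring with chlorine at the meta position, the 2-fluorophenyl member a phenyl ring with fluorine at the ortho position. Everything else in the two drawings is identical. Each reactant is a five-membered ring of S3, C1, C2, C6 and C7, with two oxygens on the sulfur, methylene groups at C1 and C7, a double bond between C2 and C6, and a trifluoromethyl group on C6. The aryl group stands on C2, an atom that keeps all its drawn neighbours. C2 is directly joined to C1, one of the two carbons bonded to sulfur, and lies two bonds from C7, the other. The halogen stands further off, on the aryl ring.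

In both reactions C1-S3 and C7-S3 break, and no new bond joins atoms that were apart. C2-C6 drops to a single bond, while C1-C2 and C6-C7 each rise to a double bond. The equations as drawn name these changes and give no sequence for them. The products are sulfur dioxide, which holds S3 and its two oxygens, and an open-chain diene running through C1, C2, C6 and C7, with the aryl group on C2 and the trifluoromethyl group on C6.

A gap is called only where it is larger than 1.0 kcal/mol; both kinds of energy are asked on one set of geometries, optimised at B3LYP-D3(BJ)/def2-SVP, with the harmonic frequencies from there; the two barriers have one kind of zero: the reactant at its lowest located minimum; the level B3LYP-D3(BJ)/def2-SVP and the gas phase hold for every barrier here; to get the zero-point-corrected energy, the harmonic vibrations' zero-point energy is added to the electronic energy.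

In electronic energy one finds a barrier of 20.0 kcal/mol for the 3-chlorophenyl member and of 21.1 kcal/mol for the 2-fluorophenyl member: the 3-chlorophenyl member has the lower one, by 1.1 kcal/mol.

For the 3-chlorophenyl member the barrier in the zero-point-corrected energy is 18.0 kcal/mol, for the 2-fluorophenyl member it is 19.0 kcal/mol: the two lie 1.0 kcal/mol apart, too close to call.

The 3-chlorophenyl member's barrier moves by -2.0 kcal/mol from electronic energy to the zero-point-corrected energy, the 2-fluorophenyl member's by -2.1 kcal/mol; the 2-fluorophenyl member's barrier less the 3-chlorophenyl member's makes a gap of +1.1 kcal/mol before the change and of +1.0 kcal/mol after, a move of 0.1 kcal/mol.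

For the 397 pairs counted in this class, which 293 reactions make up, a single barrier moves by a median of 1.9 kcal/mol, the gap of a pair by a median of 0.2 kcal/mol, signs left aside; eight of ten gaps keep within 0.3 kcal/mol; of the 225 pairs whose gap is called in electronic energy, the order is kept in the zero-point-corrected energy by 211, turned round by none and too close to call for 14; this pair is among those counted.

For a further pair of this class, the gap in electronic energy stands for the gap in the zero-point-corrected energy, give or take 0.3 kcal/mol in eight cases of ten; a barrier by itself moves by 1.9 kcal/mol in the median, at least twice as far as a gap (0.2 kcal/mol); none of these numbers says how accurate the harmonic treatment is.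

Here the gap moves by 0.1 kcal/mol and so lies within the 0.3 kcal/mol that eight of ten keep; the pair's order, called in electronic energy, comes too close to call in the zero-point-corrected energy.

How often such an estimate holds was counted on some computed cases of the class; for further cases it may hold less often.

On the same geometries the more reliable ωB97M-V/def2-TZVP gives electronic barriers of 34.2 kcal/mol for the 3-chlorophenyl member and 34.8 kcal/mol for the 2-fluorophenyl member.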